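In `C[O:7][C:3][CH2:9]c1cccc(F)c1>>C[O:7]/[CH:3]=[CH:9]/c1cccc(F)c1`, the left side has C3 with two neighbours alone: O7, which carries a methyl group and so forms a methoxy group, and C9. C9 bears H9, a second hydrogen and a phenyl ring with a fluorine atom meta to the point of attachment. On the right side, the former H9 stands on C3, and C9 keeps the ring and one hydrogen.

Which bonds must change? H9-C9 breaks and H9-C3 forms, one bond of each kind, and C9-C3 rises to a double bond.

The step drawn here, read from left to right, is a 1,2-shift of hydrogen in a singlet carbene.

How high is the saddle point that lies between these two ends? Before any figure, its terms need naming: the level is ωB97M-V/def2-TZVP//B3LYP-D3(BJ)/def2-SVP in the gas phase and the energies are given in electronic energy, unless something else is named; a barrier is counted from the reactant at its lowest located minimum. For the passage of H9 from C9 to C3, the calculation arrives at a barrier in electronic energy above the reactant at its lowest located minimum at ωB97M-V/def2-TZVP//B3LYP-D3(BJ)/def2-SVP in the gas phase that comes to 20.2 kcal/mol.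

Does that figure belong to the saddle point alone, or does it change with the method that evaluates the energy? The structures can stay as they are while the method is exchanged. With the saddle point and the minima on both sides kept as optimised at B3LYP-D3(BJ)/def2-SVP, the barrier in electronic energy above the reactant at its lowest located minimum in the gas phase comes to 18.4 kcal/mol at B3LYP-D3(BJ)/def2-SVP, 19.7 kcal/mol at B3LYP-D3(BJ)/def2-TZVP, 16.5 kcal/mol at PBE0-D3(BJ)/def2-SVP, 19.9 kcal/mol at ωB97X-D/def2-TZVP and 20.2 kcal/mol at ωB97M-V/def2-TZVP.

How large is each shift against the level that supplied the geometries? Three comparisons answer this. With the functional kept, in electronic energy in the gas phase, the change from B3LYP-D3(BJ)/def2-SVP to B3LYP-D3(BJ)/def2-TZVP//B3LYP-D3(BJ)/def2-SVP raises the barrier, counted from the reactant at its lowest located minimum, by 1.3 kcal/mol. With the functional exchanged and the basis set kept, in electronic energy in the gas phase, the change from B3LYP-D3(BJ)/def2-SVP to PBE0-D3(BJ)/def2-SVP//B3LYP-D3(BJ)/def2-SVP lowers the barrier, counted from the reactant at its lowest located minimum, by 1.9 kcal/mol. With both exchanged, in electronic energy in the gas phase, the change from B3LYP-D3(BJ)/def2-SVP to ωB97X-D/def2-TZVP//B3LYP-D3(BJ)/def2-SVP raises the barrier, counted from the reactant at its lowest located minimum, by 1.5 kcal/mol.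

Where does the step lead, once H9 has arrived on C3? The right side of the drawing has a carbon-carbon double bond with the methoxy group on one end and the fluorinated ring on the other, and C3 now has three neighbours. How far below the reactant does this structure lie?

The step has a -50.0 kcal/mol reaction energy in electronic energy between the minima at the two ends of the path at ωB97M-V/def2-TZVP//B3LYP-D3(BJ)/def2-SVP in the gas phase.

The path shows a -55.5 kcal/mol reaction energy in electronic energy between the minima at the two ends of the path at B3LYP-D3(BJ)/def2-SVP in the gas phase.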